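`C/[CH:9]=[C:2](N)\[CH:5]=[C:3](/N)O`

Four carbon atoms, C9, C2, C5 and C3, make up the ring in which all bonds change. In the open chain they stand in this sequence, with double bonds C2-C9 and C3-C5 and a single bond between C2 and C5. The ends C3 and C9 are joined in the product, and a cyclobutene results. C3-C9 forms. C2-C9 drops to a single bond, C3-C5 drops to a single bond, and C2-C5 rises to a double bond. C9 carries a methyl group, and C3 carries an amino and a hydroxy group.

The pair differs at one position only, the group on C2. In the amino member, `C/[CH:9]=[C:2](N)\[CH:5]=[C:3](/N)O>>C[CH:9]1[C:3](N)(O)[CH:5]=[C:2]1N`, C2 bears an amino group. In the hydrogen member, `C/[CH:9]=[CH:2]\[CH:5]=[C:3](/N)O>>C[CH:9]1[CH:2]=[CH:5][C:3]1(N)O`, C2 bears a hydrogen atom. C2 is one of the four ring atoms and stands next to C9, one end of the new bond; it takes part in two of the bonds whose order changes, and it has no share in C3-C9 itself.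

What does this one group do to the height of the barrier? How long is the new bond at each saddle point? Where along the path does each saddle point lie, and where does each step end?

For the energies, barriers are counted from the minimum at the reactant end of the path; unless something else is named they are given in electronic energy, in the gas phase, at ωB97M-V/def2-TZVP//B3LYP-D3(BJ)/def2-SVP. The calculation gives the effect on the barrier directly: from the hydrogen member to the amino member the barrier in electronic energy above the minimum at the reactant end of the path at ωB97M-V/def2-TZVP//B3LYP-D3(BJ)/def2-SVP in the gas phase goes down by 6.8 kcal/mol, from 49.0 kcal/mol to 42.2 kcal/mol.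

The transition states come next. The one bond that is drawn new is C3-C9, and its length tells how closely the two chain ends have approached. According to the calculation, C3-C9 at the transition state of the hydrogen member, 2.24 Å, is shorter than that bond at the transition state of the amino member, 2.28 Å. As for the place of the saddle point on the path, the transition state is central in both members.

The remaining question concerns the cyclobutene at the end of each step, `CC1C(N)=CC1(N)O` and `CC1C=CC1(N)O`. For these end points the calculation finds that the reaction energy in electronic energy between the minima at the two ends of the path at ωB97M-V/def2-TZVP//B3LYP-D3(BJ)/def2-SVP in the gas phase for the hydrogen member, 15.7 kcal/mol, is higher than that for the amino member, 10.2 kcal/mol.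

The barriers are also available from the method that supplied the geometries. For the ring closure with the amino group on C2 the calculation gives a barrier of 40.0 kcal/mol in electronic energy above the minimum at the reactant end of the path at B3LYP-D3(BJ)/def2-SVP in the gas phase for the amino member. With hydrogen on C2 it gives a barrier of 48.0 kcal/mol in electronic energy above the minimum at the reactant end of the path at B3LYP-D3(BJ)/def2-SVP in the gas phase for the hydrogen member.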